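Notes for later, reading the drawing first: `C1COC(/[CH:2]=[CH:9]/[CH:4]=[CH:7]/COC[CH:6]=[CH2:3])O1>>C1COC([C@@H:2]2[CH2:3][C@@H:6]3COC[C@@H:7]3[CH:4]=[CH:9]2)O1`. C2 carries a five-membered ring with two oxygens, bonded through the ring carbon between them. The chain C2, C9, C4, C7 holds two double bonds joined by the single bond C9-C4. C7 and C6 are linked by a tether of methylene, ether oxygen and methylene. C6-C3 is a terminal double bond, and C3 carries only hydrogens.

As drawn, from left to right, this step is an intramolecular Diels-Alder reaction.

Bookkeeping from the drawing: C7-C6 and C2-C3 form as new bonds, C4-C9 rises to a double bond, and C7-C4, C9-C2 and C6-C3 each drop to a single bond. The product, `C1=C[C@H]2COC[C@H]2C[C@H]1C1OCCO1`, has a six-membered carbon ring fused to a five-membered ring that holds the ether oxygen. At the saddle point the ring fusion is cis.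

How high should the climb be? The forecaster judged that the alkene carried no activating group, so the barrier should be that of an unactivated partner. It expected the ring on C2 to change the barrier only a little, since that ring should not conjugate with the diene. The forecaster reasoned that the short tether should keep the two partners close, but it would also force C7-C6 to form in a compact arrangement. The forecaster judged the barrier from the balance of the plain alkene against that help from the tether. For the energy of the whole step, the forecaster reasoned that trading two carbon-carbon pi bonds for two sigma bonds should be strongly exothermic, and that the fused five-membered ring should trim the gain.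

Now the calculation. Energies are given in electronic energy at ωB97M-V/def2-TZVP//B3LYP-D3(BJ)/def2-SVP in the gas phase, unless something else is named, and a barrier is counted from the reactant at its lowest located minimum.

The saddle point stands at a barrier in electronic energy above the reactant at its lowest located minimum at ωB97M-V/def2-TZVP//B3LYP-D3(BJ)/def2-SVP in the gas phase that comes to 24.1 kcal/mol. The blind forecast of 25.0 kcal/mol for the barrier in electronic energy above the reactant at its lowest located minimum at ωB97M-V/def2-TZVP//B3LYP-D3(BJ)/def2-SVP in the gas phase came out 0.9 kcal/mol too high, which counts as a hit.

Next question: how much does that height depend on the level? With the saddle point and the minima on both sides kept as optimised at B3LYP-D3(BJ)/def2-SVP, the barrier in electronic energy above the reactant at its lowest located minimum in the gas phase comes to 18.4 kcal/mol at B3LYP-D3(BJ)/def2-SVP, 18.7 kcal/mol at B3LYP-D3(BJ)/6-31G(d), 24.6 kcal/mol at ωB97X-D/6-311+G(d,p), 25.6 kcal/mol at ωB97X-D/def2-TZVP and 24.1 kcal/mol at ωB97M-V/def2-TZVP.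

Three swaps of level, taken one at a time, come next. The first swap: set against B3LYP-D3(BJ)/def2-SVP, B3LYP-D3(BJ)/6-31G(d)//B3LYP-D3(BJ)/def2-SVP moves the barrier, counted from the reactant at its lowest located minimum, by 0.3 kcal/mol, which counts as about the same, both in electronic energy in the gas phase. The second swap: set against B3LYP-D3(BJ)/def2-SVP, ωB97X-D/6-311+G(d,p)//B3LYP-D3(BJ)/def2-SVP raises the barrier, counted from the reactant at its lowest located minimum, by 6.2 kcal/mol, both in electronic energy in the gas phase. The third swap: set against B3LYP-D3(BJ)/def2-SVP, ωB97X-D/def2-TZVP//B3LYP-D3(BJ)/def2-SVP raises the barrier, counted from the reactant at its lowest located minimum, by 7.2 kcal/mol, both in electronic energy in the gas phase.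

Where does the step lead? The path closes with a reaction energy in electronic energy between the minima at the two ends of the path at ωB97M-V/def2-TZVP//B3LYP-D3(BJ)/def2-SVP in the gas phase that comes to -45.1 kcal/mol. The same two minima also carry a reaction energy in electronic energy between the minima at the two ends of the path at B3LYP-D3(BJ)/def2-SVP in the gas phase that comes to -41.4 kcal/mol. The separated molecules show a reaction energy in electronic energy between the separate, relaxed molecules of the two sides at ωB97M-V/def2-TZVP//B3LYP-D3(BJ)/def2-SVP in the gas phase that comes to -42.0 kcal/mol. On that figure, the blind forecast of -38.0 kcal/mol for the reaction energy in electronic energy between the separate, relaxed molecules of the two sides at ωB97M-V/def2-TZVP//B3LYP-D3(BJ)/def2-SVP in the gas phase came out 4.0 kcal/mol too high.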